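`COC(=O)C[C:5]([C:7](C)=[CH2:9])=[N+:1]=[N-:2]`

C9-N2 is the one bond that has to be made in `COC(=O)C[C:5]([C:7](C)=[CH2:9])=[N+:1]=[N-:2]>>COC(=O)C[C:5]1=[C:7](C)[CH2:9][N:2]=[N:1]1`, and no bond is drawn as broken. The step drawn here, read from left to right, is a 1,5-electrocyclisation of a vinyldiazo compound to a 3H-pyrazole. The reactant is a methyl ester, and the methylene group next to its carbonyl carbon is attached to C5, the diazo carbon. C5 is double-bonded to N1, which carries the formal positive charge, and N1 is double-bonded to the terminal N2, which carries the formal negative charge. C5 also bears C7, an alkene carbon with a methyl group on it. C7 is double-bonded to C9, a terminal methylene carbon with two hydrogens. The open chain N2, N1, C5, C7, C9 has N2 and C9 at its two ends, and C9-N2 joins them. C9-C7 and C5-N1 drop to single bonds, and C7-C5 rises to a double bond. The product has a new five-membered ring with three carbons and two nitrogens, and it carries no formal charges. In that ring C9 is a methylene group bonded to N2, and C5 bears the side chain with the ester. On geometries from B3LYP-D3(BJ)/def2-SVP throughout: electronic energies in the gas phase, with barriers from the reactant at its lowest located minimum. 29.0 kcal/mol at M06-2X/def2-TZVP, 25.4 kcal/mol at ωB97M-V/def2-TZVP: this step's barrier moves by -3.6 kcal/mol between the two. That move has a median of -3.4 kcal/mol in its class (65 steps computed alike) and runs from -3.8 kcal/mol to -3.0 kcal/mol in eight of ten: this step lies inside that span. The barrier at ωB97M-V/def2-TZVP of a next step computed alike is estimated by its barrier at M06-2X/def2-TZVP with the class's median added, give or take 0.4 kcal/mol: eight of ten or more of the counted steps lay inside. Left as it stands, this step's 29.0 kcal/mol at M06-2X/def2-TZVP lies 3.6 kcal/mol from its barrier at ωB97M-V/def2-TZVP; the sum with the median, 25.6 kcal/mol, is 0.2 kcal/mol off, within the allowance. The 65 steps counted do not include this step.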